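`COC(=O)[N-:3]/[N+:4](C)=[N:9]/C.CS[C:6]#[CH:8]>>COC(=O)[N:3]1[N:4](C)[N:9](C)[CH:8]=[C:6]1SC`

`COC(=O)[N-:3]/[N+:4](C)=[N:9]/C.FC(F)(F)[C:6]#[CH:8]>>COC(=O)[N:3]1[N:4](C)[N:9](C)[CH:8]=[C:6]1C(F)(F)F`

As drawn, from left to right, either reaction is a 1,3-dipolar cycloaddition of an azimine to an alkyne.

The single change between the two structures sits on C6 of the alkyne: the methylthio member carries a methylthio group there, attached through sulfur, and the trifluoromethyl member carries a trifluoromethyl group, attached through its carbon. Everything else in the two drawings is identical. The azimine is a chain of three nitrogens, N3, N4 and N9. N3 carries a methoxycarbonyl group and the formal negative charge. N4 carries a methyl group and the formal positive charge. N9 carries a methyl group and is double-bonded to N4. The alkyne is terminal: C8 holds a hydrogen, and C6 holds the varied group.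

In both members two bonds form, N9-C8 and N3-C6, and no bond breaks as drawn. N9-N4 drops to a single bond, and the triple bond C8-C6 drops to a double bond. The varied group stands directly on a reacting atom: C6 gains its bond to N3 and keeps the group. The products are neutral five-membered rings made of N3, N4, N9, C8 and C6, with three nitrogens side by side and two carbons. All three nitrogen substituents stay in place, and the varied group ends up on the ring carbon next to N3.

The geometries come from B3LYP-D3(BJ)/def2-SVP for both levels; all barriers here are electronic energies in the gas phase; for either member a barrier is the height above the separated molecules; a gap is called only where it is larger than 1.0 kcal/mol.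

At M06-2X/def2-TZVP the barrier is 14.8 kcal/mol for the methylthio member and 11.6 kcal/mol for the trifluoromethyl member: the trifluoromethyl member has the lower one, by 3.2 kcal/mol.

At ωB97M-V/def2-TZVP, the methylthio member has a barrier of 14.2 kcal/mol and the trifluoromethyl member one of 10.8 kcal/mol; the trifluoromethyl member's is the lower by 3.4 kcal/mol.

The barriers move by -0.6 kcal/mol for the methylthio member and by -0.8 kcal/mol for the trifluoromethyl member between M06-2X/def2-TZVP and ωB97M-V/def2-TZVP: the gap (the trifluoromethyl member's barrier less the methylthio member's) goes from -3.2 kcal/mol to -3.4 kcal/mol and so moves by 0.2 kcal/mol.

For the 570 pairs counted in this class, which 377 reactions make up, a single barrier moves by a median of 1.0 kcal/mol, the gap of a pair by a median of 0.4 kcal/mol, signs left aside; eight of ten gaps keep within 0.8 kcal/mol; among the 402 pairs with a called gap at M06-2X/def2-TZVP the order is the same at ωB97M-V/def2-TZVP for 358, the other way round for none and too close to call for 44; this pair is one of those counted.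

If a further pair of this class is in question, carry the gap over from M06-2X/def2-TZVP to ωB97M-V/def2-TZVP unchanged and allow 0.8 kcal/mol, which covers eight cases of ten; the barriers themselves move at least twice as far: 1.0 kcal/mol in the median against 0.4 kcal/mol; these numbers leave aside how near either level comes to the truth.

This pair's own move of the gap, 0.2 kcal/mol, lies within the 0.8 kcal/mol of eight in ten; the order of the two holds, with the trifluoromethyl member the lower at M06-2X/def2-TZVP as at ωB97M-V/def2-TZVP.

How often such an estimate holds was counted on some computed cases of the class; for further cases it may hold less often.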